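Take the step as drawn, `O=C/[CH:2]=[CH:7]/[CH:4]=[CH:6]\[CH:8]=[C:5]=[O:10]>>O=C[C@@H:2]1[C:5](=[O:10])[CH:8]=[CH:6][CH:4]=[CH:7]1`, and look at its two reacting atoms: C2 carries the aldehyde group and one hydrogen, and C5 is the ketene carbon. As drawn, from left to right, this step is a six-electron ring closure of a dienylketene to a cyclohexa-2,4-dienone. What stands on the left? An open chain running C2, C7, C4, C6, C8, C5, with the aldehyde group at one end and the ketene at the other. And on the right? A six-membered ring ketone. C5 is its ketone carbon, bonded to O10, C2 and C8. C2 is a ring carbon with four different partners: its hydrogen, the aldehyde group, C5 and C7. Which bond is new? C5-C2 forms. Which bonds are gone? None breaks outright. C7-C2 drops to a single bond, C6-C4 drops to a single bond and C5-C8 drops to a single bond, while C8-C6 rises to a double bond and C4-C7 rises to a double bond. The comparison is of electronic energies in the gas phase; the geometries come from B3LYP-D3(BJ)/def2-SVP and stay the same at both levels; each reaction energy is taken between the minima at the two ends of the path. This step's reaction energy is -23.9 kcal/mol at M06-2X/def2-TZVP and -26.0 kcal/mol at ωB97M-V/def2-TZVP, a shift of -2.1 kcal/mol. Over 67 counted steps of this class, the shift has a median of -2.0 kcal/mol, eight of ten from -2.4 kcal/mol to -1.8 kcal/mol; this step is among those counted and lies inside that span. With a further step of this class in hand, the reaction energy at ωB97M-V/def2-TZVP is estimated as the one at M06-2X/def2-TZVP less 2.0 kcal/mol, with a margin of 0.4 kcal/mol, as far as that span reaches from the median; the margin is on the shift between the two levels alone, not on how accurate either level is. For this step the rule yields -23.9 kcal/mol less 2.0 kcal/mol, that is -25.9 kcal/mol, against -26.0 kcal/mol at ωB97M-V/def2-TZVP, 0.1 kcal/mol away, inside the margin.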